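The trimethylsilyl member: `C[Si](C)(C)[C-:7]([CH:4]=[CH2:9])[N+:8](C)=[CH2:5]>>C[Si](C)(C)[C:7]1=[CH:4][CH2:9][CH2:5][N:8]1C`. The 1,3-dioxolan-2-yl member: `C[N+:8]([C-:7](C1OCCO1)[CH:4]=[CH2:9])=[CH2:5]>>C[N:8]1[C:7](C2OCCO2)=[CH:4][CH2:9][CH2:5]1`. Each of the two reactions drawn here, read from left to right, is a 1,5-electrocyclisation of a C-vinyl azomethine ylide.

The two structures differ in a single group, the one on C7: a trimethylsilyl group, bound through silicon, in the trimethylsilyl member, and a 1,3-dioxolan-2-yl group, bound through the ring carbon between its two oxygen atoms, in the 1,3-dioxolan-2-yl member. All else is common to both reactants. C7 carries a formal negative charge and N8 a formal positive charge. N8 bears a methyl group and is double-bonded to the methylene carbon C5, and C7 bears a vinyl group made up of C4 and the methylene carbon C9. These atoms form an open chain running C5, N8, C7, C4, C9. C5-C9 forms between the ends of this chain, and no bond breaks. In the same step, C7-C4 rises to a double bond, while N8-C5 and C4-C9 each drop to a single bond. C7 is the middle atom of the chain: it stands two bonds from both C5 and C9, and the varied group sits directly on it. Each product is a neutral cyclic enamine with a new five-membered ring. N8 retains its methyl group, and the varied group stands on the ring carbon C7, next to N8.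

One set of geometries, from the gas phase, serves both media; the kind of energy and the level stay the same throughout: electronic energy, at B3LYP-D3(BJ)/def2-SVP; either member's barrier starts from the reactant at its lowest located minimum; a gap is called only where it is larger than 1.0 kcal/mol. The barriers in the gas phase are 9.2 kcal/mol for the trimethylsilyl member and 9.9 kcal/mol for the 1,3-dioxolan-2-yl member; with 0.7 kcal/mol between the two, the barriers are too close to call. In a conductor-like polarizable continuum model of toluene the barrier is 9.6 kcal/mol for the trimethylsilyl member and 11.1 kcal/mol for the 1,3-dioxolan-2-yl member; between the two lies a gap of 1.5 kcal/mol, the trimethylsilyl member being the lower. With the change of medium the trimethylsilyl member's barrier moves by +0.4 kcal/mol and the 1,3-dioxolan-2-yl member's by +1.2 kcal/mol; the gap between the two, counted as the 1,3-dioxolan-2-yl member's barrier less the trimethylsilyl member's, changes from +0.7 kcal/mol to +1.5 kcal/mol, by 0.8 kcal/mol. Taking the counted pairs of the class together, 154 pairs of 112 reactions, a single barrier moves by a median of 0.2 kcal/mol, the gap of a pair by a median of 0.2 kcal/mol, signs left aside; eight of ten gaps stay within 0.4 kcal/mol; taken over the 79 pairs whose gap is called in the gas phase: the same order in the conductor-like model of toluene in 69, the other order in none, too close to call in 10; this pair is among those counted. As for a further pair of this class, the estimate of the gap in the conductor-like model of toluene is the gap in the gas phase, to within 0.4 kcal/mol in eight cases of ten; a barrier by itself moves by 0.2 kcal/mol in the median, no further than a gap (0.2 kcal/mol); what is counted is what the change of medium does to a pair's gap, not the error of the continuum model. Here the gap moves by 0.8 kcal/mol, which is beyond the allowance of 0.4 kcal/mol; and an order that cannot be called in the gas phase is called in the conductor-like model of toluene: the lower barrier is the trimethylsilyl member's.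

How often such an estimate holds was counted on some computed cases of the class; for further cases it may hold less often.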